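Let us read the changing bonds off the drawing: `C[CH:3]=[CH2:4].N[CH:5]([NH2:2])[NH2:6]>>[H]/[N:6]=[CH:5]\N.C[CH2:3][CH2:4][NH2:2]`. A triaminomethane meets propene and leaves as a formamidine, while the alkene leaves as propylamine. Two bonds form, H6-C3 and N2-C4, and two bonds break, N6-H6 and C5-N2. On the board we name the molecules: partner A is `N[CH:5]([NH2:2])[NH2:6]`, which bears N2, C5, N6 and H6, and partner B is `[CH2:4]=[CH:3]C`, which bears C3 and C4. For the two places that frame the transition state, each end of the path is one complex in which the molecules lie side by side.

Reactant end of the path, transition state, product end: in that order, the named atoms' IAO charges, at B3LYP-D3(BJ)/def2-SVP, in e: H6 0.24, 0.22, 0.13; N6 -0.55, -0.59, -0.52; C5 0.22, 0.22, 0.14; N2 -0.57, -0.26, -0.53; C4 -0.31, -0.13, -0.12; C3 -0.11, -0.46, -0.23.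

N2 is the amino nitrogen that leaves the central carbon of partner A for the methylene end of the alkene, and C3 is the alkene carbon that bears the methyl group and receives the hydrogen. For these two atoms, N2 is more positive at the transition state than at either end of the path: by 0.31 e than at the reactant end, by 0.27 e than at the product end; C3 is more negative at the transition state than at either end of the path: by 0.35 e than at the reactant end, by 0.23 e than at the product end.

Again reactant end, transition state, product end of the path: the Wiberg orders (IAO basis, at B3LYP-D3(BJ)/def2-SVP) of the bonds that change: H6-C3 0.01, 0.31, 0.94; N2-C4 0.01, 0.84, 1.01; N6-H6 0.91, 0.60, 0.00; C5-N2 0.99, 0.75, 0.00; C5-N6 1.03, 1.18, 1.81; C3-C4 1.96, 1.12, 1.01.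

N2-C4 joins the amino nitrogen to the terminal alkene carbon, and C5-N2 is that same nitrogen's old link to the central carbon. In the calculation, of the bonds that form or break, N2-C4, which forms, has come furthest at the transition state, 83% of its change in bond order, and C5-N2, which breaks, least, 24%. The reacting atoms close a ring of six at the transition state, with H6 lying between N6 and C3. The transition state has a single imaginary frequency of 581i cm-1; of the stretching of the four forming and breaking bonds in that mode H6-C3 makes up the largest share, 66%. The alkene carbons C3 and C4 belong to one partner and the other four ring atoms to the other; to reach its shape at the transition state partner B needs 49.7 kcal/mol of electronic energy and partner A 20.7 kcal/mol at B3LYP-D3(BJ)/def2-SVP in the gas phase: the larger part of the distortion is partner B's. Beside that cost we write an electronic interaction energy of -24.4 kcal/mol between the two distorted partners at the transition state at B3LYP-D3(BJ)/def2-SVP in the gas phase.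

Reactant end of the path, transition state, product end: in that order, the sum of the Wiberg orders of the changing bonds that end at one atom: N2 (N2-C4 and C5-N2): 1.00, 1.59, 1.01, the transition state's the highest of the three; C3 (H6-C3 and C3-C4): 1.97, 1.43, 1.95, the transition state's the lowest of the three. Where a labelled nitrogen or oxygen atom with two or more changing bonds is more positive at the transition state than at either end of the path, the sum of these bonds' orders is highest at the transition state, by 0.10 or more against both ends, in 97 of every 100 such atoms in the steps computed for this set as this one was, neither highest nor lowest by that much in 2, and lowest in 1; N2 belongs to the 97 with the highest sum at the transition state.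

For the whole passage of amino group and H6 onto propene, the computed result is a barrier in electronic energy above the separated molecules at ωB97M-V/def2-TZVP//B3LYP-D3(BJ)/def2-SVP in the gas phase that comes to 53.0 kcal/mol.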